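`[CH:1]#[N+:5][O-:6].CC[C:4]#[C:2]C`

C1-C2 and O6-C4 are the two bonds that have to be made in `[CH:1]#[N+:5][O-:6].CC[C:4]#[C:2]C>>CC[c:4]1[o:6][n:5][cH:1][c:2]1C`. As drawn, from left to right, this step is a 1,3-dipolar cycloaddition of a nitrile oxide to an alkyne.

What are the two molecules on the left? The nitrile oxide `[CH:1]#[N+:5][O-:6]` is a chain of C1, N5 and O6: C1 carries one hydrogen and a triple bond to N5, N5 has the formal positive charge and O6 the formal negative charge. The alkyne `C[C:2]#[C:4]CC` has its triple bond between C2 and C4, with a methyl group on C2 and an ethyl group on C4.

What stands on the right? The product `CCc1oncc1C` is a five-membered ring with no formal charge.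

What do the new bonds join? C1-C2 links the carbon bearing hydrogen to the carbon bearing methyl, and O6-C4 links the oxygen to the carbon bearing ethyl.

What is gone? No pair of atoms parts. The triple bonds C1-N5 and C2-C4 of the left side are ring bonds on the right.

All energies are electronic energies in the gas phase; both levels are run on one set of geometries, from B3LYP-D3(BJ)/def2-SVP; a reaction energy is the difference between the separate, relaxed molecules of the two sides. This step's reaction energy is -78.8 kcal/mol at M06-2X/def2-TZVP and -83.2 kcal/mol at ωB97M-V/def2-TZVP; the shift is -4.4 kcal/mol. In this class, with 231 steps counted, the median shift is -4.8 kcal/mol, with eight of ten between -5.4 kcal/mol and -3.9 kcal/mol; this step is among those counted and lies inside that span. With a further step of this class in hand, the reaction energy at ωB97M-V/def2-TZVP is estimated as the one at M06-2X/def2-TZVP less 4.8 kcal/mol, usually to within 0.9 kcal/mol, that span's farthest reach from its median; it is the shift's spread that the margin measures: how near either level comes to the true value is another matter. For this step the rule yields -78.8 kcal/mol less 4.8 kcal/mol, that is -83.6 kcal/mol; the calculation at ωB97M-V/def2-TZVP has -83.2 kcal/mol, a gap of 0.4 kcal/mol, inside the margin.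

How often such an estimate holds was counted on some computed cases of the class; for further cases it may hold less often.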